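Student: When somebody quotes the barrier of this ketene addition, which number is meant?

Tutor: Let us begin with the drawn structures. In `O=[C:8]=[CH:2]Cl` the carbon C2 bears the chlorine and a hydrogen, and its neighbour C8 bears the carbonyl oxygen. In `C[C:4]1=[CH:3]C1` the ring carbon C4 bears the methyl group, while C3 bears a hydrogen, and both are joined to the ring methylene. The product is `C[C@@:4]12C[C@@H:3]1[C:8](=O)[C@H:2]2Cl`. C2-C4 forms and C8-C3 forms. C2-C8 drops to a single bond, C3-C4 drops to a single bond, and the carbonyl group stays.

From the structures alone, a forecaster expected a willing pair. The forecaster reasoned that the chlorine draws electrons and should make the ketene a stronger electrophile. The forecaster judged the cyclopropene to be a strained, electron-rich alkene that would react more readily than an ordinary alkene. For the reaction energy, it reasoned that turning two pi bonds into two sigma bonds should release much energy. The forecaster thought that relief in the three-membered ring would add to this, and that the new fused skeleton would take some of it back.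

Now an energy is needed, and with it a convention: energies are given in electronic energy at ωB97M-V/def2-TZVP//B3LYP-D3(BJ)/def2-SVP in the gas phase, unless something else is named, and a barrier is counted from the separated molecules. For the climb to the saddle point, the calculation finds a 10.2 kcal/mol barrier in electronic energy above the separated molecules at ωB97M-V/def2-TZVP//B3LYP-D3(BJ)/def2-SVP in the gas phase. On that height, the blind forecast of 14.0 kcal/mol for the barrier in electronic energy above the separated molecules at ωB97M-V/def2-TZVP//B3LYP-D3(BJ)/def2-SVP in the gas phase came out 3.8 kcal/mol too high. The two sides of the equation are separated by a -59.6 kcal/mol reaction energy in electronic energy between the separate, relaxed molecules of the two sides at ωB97M-V/def2-TZVP//B3LYP-D3(BJ)/def2-SVP in the gas phase. The blind forecast of -48.0 kcal/mol for the reaction energy in electronic energy between the separate, relaxed molecules of the two sides at ωB97M-V/def2-TZVP//B3LYP-D3(BJ)/def2-SVP in the gas phase came out 11.6 kcal/mol too high.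

The same saddle point carries other numbers as well, each correct in its own kind of energy. With the vibrations' lowest levels counted in, going from electronic energy to electronic energy with zero-point energy at B3LYP-D3(BJ)/def2-SVP in the gas phase raises the barrier, counted from the separated molecules, by 1.3 kcal/mol. The enthalpy of activation is the difference in enthalpy between the saddle point and the starting molecules, with zero-point and thermal energy included. In this case, going from electronic energy to enthalpy at B3LYP-D3(BJ)/def2-SVP in the gas phase moves the barrier, counted from the separated molecules, by 0.6 kcal/mol, which counts as about the same. The next kind is the free energy, where going from electronic energy to free energy (harmonic, 1 atm) at B3LYP-D3(BJ)/def2-SVP in the gas phase raises the barrier, counted from the separated molecules, by 13.7 kcal/mol. If the low modes are treated after Grimme, the result is a 24.2 kcal/mol barrier in free energy (low modes after Grimme, 1 atm) above the separated molecules at ωB97M-V/def2-TZVP//B3LYP-D3(BJ)/def2-SVP in the gas phase. The last choice is the standard state, and with the harmonic treatment the computed value is a 22.0 kcal/mol barrier in free energy (harmonic, 1 M) above the separated molecules at ωB97M-V/def2-TZVP//B3LYP-D3(BJ)/def2-SVP in the gas phase.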